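`C[N-:3][N+:1]#[C:2]C(F)(F)F.CO[C:4]#[CH:9]>>CO[c:4]1[c:2](C(F)(F)F)[n:1][n:3](C)[cH:9]1`

`C[N-:3][N+:1]#[C:2]c1ccc(F)cc1.CO[C:4]#[CH:9]>>CO[c:4]1[c:2](-c2ccc(F)cc2)[n:1][n:3](C)[cH:9]1`

One class holds both reactions shown: taken from left to right as drawn, either one is a 1,3-dipolar cycloaddition of a nitrile imine to an alkyne.

The trifluoromethyl member carries a trifluoromethyl group on C2, and the 4-fluorophenyl member carries a 4-fluorophenyl group there; that is the single change between the two structures. The left-hand side of each member holds two molecules. One is the nitrile imine, a chain of C2, N1 and N3, with a triple bond between C2 and N1, a positive formal charge on N1, and a negative formal charge on N3, which carries a methyl group. The other is the same alkyne in both members, with a methoxy group on C4, a hydrogen on C9 and a triple bond between those two carbons. The right-hand side of each member is one molecule, with a five-membered ring of three carbons and two nitrogens. It has two bonds that the left-hand side lacks: C2-C4 and N3-C9. The triple bonds C2-N1 and C4-C9 are gone; each of these atom pairs remains bonded, as a bond of the ring, and the two formal charges are gone as well. The changed group sits on C2 on both sides, directly on an atom whose bonds change. On the right-hand side, C2 is the ring atom between N1 and C4. The group is attached through one carbon: the carbon bearing three fluorines in the trifluoromethyl member, and a carbon of the six-membered ring in the 4-fluorophenyl member, with the fluorine on the opposite ring carbon.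

Neither the level nor the medium changes: each number is a reaction energy at B3LYP-D3(BJ)/def2-SVP in the gas phase; a difference of 1.0 kcal/mol or less is too close to call; above that, the lower reaction energy is the more negative or less positive one; the structures of reactants and products were optimised once, at B3LYP-D3(BJ)/def2-SVP, and their harmonic frequencies come from that level too; one definition serves both members: right-hand side less left-hand side, taken between the separate, relaxed molecules of the two sides; the conditions behind a free energy are an ideal gas at 1 atm for each molecule, and 298.15 K; both reactions join two molecules into one; the entropy lost with the free motion of two molecules enters only the free energy, with a plus sign.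

The trifluoromethyl member has a reaction energy of -119.6 kcal/mol in electronic energy, the 4-fluorophenyl member one of -116.9 kcal/mol; the difference comes to 2.7 kcal/mol, and the lower value belongs to the trifluoromethyl member.

For the reaction energy in free energy the calculation returns -99.7 kcal/mol for the trifluoromethyl member and -96.6 kcal/mol for the 4-fluorophenyl member, so that the trifluoromethyl member lies 3.1 kcal/mol lower.

Run the 4-fluorophenyl member's reaction forwards and the trifluoromethyl member's backwards, on paper: the energy of that exchange is the 4-fluorophenyl member's reaction energy less the trifluoromethyl member's.

The step from electronic energy to free energy changes the reaction energy of the trifluoromethyl member by +19.9 kcal/mol and that of the 4-fluorophenyl member by +20.3 kcal/mol; with its sign, the difference is +2.7 kcal/mol before and +3.1 kcal/mol after the change, 0.4 kcal/mol apart.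

In this class, where 190 pairs of 199 reactions are counted, 0.5 kcal/mol is the median size of a difference's change, 19.4 kcal/mol that of a reaction energy's shift; in eight pairs out of ten the change is 1.0 kcal/mol or less; a lower member is named in electronic energy in 136 pairs; in free energy that member stays lower in 130, gives way in 1, and the call is too close in 5; this pair was itself counted for the class.

For one more pair from the class, take the difference in free energy to be its value in electronic energy: within 1.0 kcal/mol of that value eight times out of ten; the ranking is kept in 130 of 136 ranked pairs; single reaction energies are shifted at least twice as much, 19.4 kcal/mol against 0.5 kcal/mol in the median; agreement between the two settings is counted; the accuracy of the harmonic treatment is a separate matter.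

This pair's own difference changes by 0.4 kcal/mol between the two settings, within the rule's 1.0 kcal/mol; the ranking is the same both times: the trifluoromethyl member lies lower in electronic energy and in free energy.

How often such an estimate holds was counted on some computed cases of the class; for further cases it may hold less often.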